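`COC(=O)OC[C:2]1([F:3])[N:4]=[N:8]1`

Two substituents sit on the reacting carbon C2 of the reactant: a fluorine atom, F3, and a methylene group bonded to the oxygen of a methyl carbonate. The reaction as drawn is `COC(=O)OC[C:2]1([F:3])[N:4]=[N:8]1>>COC(=O)OC[C:2][F:3].[N:4]#[N:8]`. The step drawn here, read from left to right, is a loss of dinitrogen from a diazirine to a carbene. The reactant `COC(=O)OC[C:2]1([F:3])[N:4]=[N:8]1` contains a three-membered ring made up of one carbon, C2, and two nitrogens, N4 and N8. C2 is joined to each nitrogen by a single bond, and N4 and N8 are joined to each other by a double bond. Neither nitrogen bears a substituent. The bonds C2-N4 and C2-N8 break in this step, and the ring opens. N4 and N8 leave as dinitrogen, `N#N`, in which the two atoms are joined by a triple bond. In the other product, the carbene `COC(=O)OC[C:2][F:3]`, C2 bears F3 and the methylene carbon as its two substituents and has no bond to nitrogen. Counted from the reactant at its lowest located minimum: electronic energies, gas phase, geometries from B3LYP-D3(BJ)/def2-SVP throughout. Between B3LYP-D3(BJ)/def2-SVP and ωB97M-V/def2-TZVP this step's barrier moves by +0.3 kcal/mol: from 33.9 kcal/mol to 34.2 kcal/mol. Eight of ten of the 106 steps of its class computed alike show a move between 0.0 kcal/mol and +2.7 kcal/mol, with a median of +1.1 kcal/mol: this step lies inside that span. The median move of the class, +1.1 kcal/mol, falls short of the allowance in size, so the allowance weighs more; what carries over to a next step computed alike is the barrier at B3LYP-D3(BJ)/def2-SVP plus the class's median, with an allowance of 1.6 kcal/mol, as an estimate of the barrier at ωB97M-V/def2-TZVP: the sum lay that near in eight of ten or more of the steps counted. If nothing is added, this step's barrier at B3LYP-D3(BJ)/def2-SVP is 0.3 kcal/mol off the one at ωB97M-V/def2-TZVP; the class's median added gives a sum of 35.0 kcal/mol, 0.8 kcal/mol away: within the allowance; here the barrier at B3LYP-D3(BJ)/def2-SVP taken as it is lies nearer than the sum. This step belongs to the 106 steps counted.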